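`CC(C)/[CH:7]=[S+:8]/[O-:3].C[C:9](C)=[CH:5]C=O>>CC(C)[C@@H:7]1[S:8][O:3][C@@H:5](C=O)[C:9]1(C)C`

`CC(C)/[CH:7]=[S+:8]/[O-:3].C[C:9](C)=[CH:5]CC#N>>CC(C)[C@@H:7]1[S:8][O:3][C@@H:5](CC#N)[C:9]1(C)C`

One class holds both reactions shown: taken from left to right as drawn, either one is a 1,3-dipolar cycloaddition of a sulfine (a thiocarbonyl oxide) to an alkene.

The single change between the two reactions is the group on C5: a formyl group in the formyl member, a cyanomethyl group in the cyanomethyl member. On the left-hand side of each reaction stand two separate molecules. One is the sulfine, with an isopropyl group and a hydrogen on C7, a double bond C7-S8, and O3 on S8, drawn with a positive charge on S8 and a negative charge on O3. The other is the alkene, with a double bond C9-C5, two methyl groups on C9, and on C5 a hydrogen and the varied group. On the right-hand side of each stands one molecule, a five-membered ring running C7, S8, O3, C5, C9 and back to C7, with the formal charges gone. Two bonds are new: C7-C9 forms and O3-C5 forms. C7-S8 drops to a single bond, and C9-C5 drops to a single bond. The varied group stands on C5 on both sides, directly on an atom whose bonds change: C5 is an alkene carbon on the left and the ring carbon bonded to O3 on the right. In the formyl member the carbonyl carbon is the atom attached to C5; in the cyanomethyl member a methylene carbon is attached to C5 and carries the cyano group.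

Either member's reaction energy is a difference between the separate, relaxed molecules of the two sides: right-hand side less left-hand side; only the kind of energy changes; level and medium stay B3LYP-D3(BJ)/def2-SVP and the gas phase; neither kind of energy has structures of its own: structures and harmonic frequencies are those of B3LYP-D3(BJ)/def2-SVP; lower means more negative or less positive, and a lower member is named only where the two differ by more than 1.0 kcal/mol; each free energy is that of ideal gases at 1 atm and 298.15 K; a product that is one molecule has less free motion than the two reactants had, and only the free energy counts that loss of entropy.

In electronic energy the reaction energy of the formyl member is -35.6 kcal/mol and that of the cyanomethyl member -41.5 kcal/mol; the two differ by 5.9 kcal/mol, with the cyanomethyl member the lower.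

The formyl member has a reaction energy of -16.4 kcal/mol in free energy, the cyanomethyl member one of -21.1 kcal/mol: a difference of 4.7 kcal/mol, and the cyanomethyl member lies lower.

The difference, the cyanomethyl member's reaction energy less the formyl member's, is what a formal exchange would cost or give: the cyanomethyl member's reaction forwards together with the formyl member's backwards.

The shifts from electronic energy to free energy are +19.2 kcal/mol (the formyl member) and +20.4 kcal/mol (the cyanomethyl member); the difference was -5.9 kcal/mol and becomes -4.7 kcal/mol: a change of 1.2 kcal/mol.

In this class, where 480 pairs of 376 reactions are counted, signs aside, the median is 18.6 kcal/mol for a reaction energy's shift and 0.5 kcal/mol for a difference's change, and 1.0 kcal/mol bounds the change in eight pairs out of ten; a lower member can be named in electronic energy in 374 pairs: in free energy the same member is lower in 337, the other in none, and the call is too close in 37; that count includes this pair.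

Looking ahead to the next pair of this class, the difference in electronic energy serves as the estimate in free energy, to within 1.0 kcal/mol eight times out of ten; the lower member stays the lower in 337 of 374 pairs that can be ranked; for a single reaction energy the median shift is 18.6 kcal/mol, two times the difference's 0.5 kcal/mol or more; agreement between the two settings is counted; the accuracy of the harmonic treatment is a separate matter.

Held against that rule, this pair's difference changes by 1.2 kcal/mol, outside the rule's 1.0 kcal/mol; in electronic energy as in free energy, the lower reaction energy belongs to the cyanomethyl member.

How often such an estimate holds was counted on some computed cases of the class; for further cases it may hold less often.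

Oxidised sulfur needs a larger basis than def2-SVP. B3LYP-D3(BJ)/def2-SVP puts the electronic reaction energies too low: on the same geometries ωB97M-V/def2-TZVP gives -29.3 kcal/mol for the formyl member and -33.6 kcal/mol for the cyanomethyl member.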